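In `C/[CH:11]=[CH:3]/[CH2:6][O:8][c:2]1cc[c:1](Br)[cH:7][cH:4]1` an ether oxygen, O8, links a benzene ring at C2 to the methylene carbon C6 of a butenyl chain. C6 is joined to C3, and C3 to C11 by the chain's double bond; C11 carries the methyl group. On the ring, C4 is the neighbour of C2 and bears a hydrogen, C7 comes next, and C1, opposite C2, carries the bromine. The labelled reaction is `C/[CH:11]=[CH:3]/[CH2:6][O:8][c:2]1cc[c:1](Br)[cH:7][cH:4]1>>C[C@H:11]([CH:3]=[CH2:6])[C@@H:4]1[C:2](=[O:8])C=C[C:1](Br)=[CH:7]1`. In the product `[CH2:6]=[CH:3][C@@H:11](C)[C@H:4]1[CH:7]=[C:1](Br)C=C[C:2]1=[O:8]` the ring has become a cyclohexadienone. C4-C11 forms and O8-C6 breaks. C2-O8 rises to a double bond, and so does C6-C3, which is the vinyl end of the product, while C3-C11 drops to a single bond. The six atoms C11, C3, C6, O8, C2 and C4 make up the ring of the transition state, which has the boat shape; the changing bond C7-C1 lies outside that ring.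

What would one expect from these structures alone? The forecaster reasoned that a cyclic shift of this kind would pass through one transition state, so that the bonds should change without an intermediate. It expected the barrier to be raised by the ring's giving up its stabilisation on the way to the dienone, and it thought that the boat arrangement would add a further penalty. On the sequence, the forecaster argued that the polarised carbon-oxygen bond should stretch further than the new carbon-carbon bond closes. The forecaster judged that the less stable product should keep the transition state from being early, and it reasoned that the wide separation at the forming bond would keep it from being late.

Two conventions come before the numbers. For the energies, energies are given in electronic energy at B3LYP-D3(BJ)/def2-SVP in the gas phase, unless something else is named, and a barrier is counted from the minimum at the reactant end of the path. For the bonds, by bond order is meant the Wiberg bond order in the IAO basis.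

The place to look on the path is the top of the profile, at the gap between C4 and C11 and at what remains between O8 and C6: 59% into the stretch of the path in which the bonds change, the electronic energy at B3LYP-D3(BJ)/def2-SVP in the gas phase stands at 35.8 kcal/mol above the minimum at the reactant end of the path; C4-C11 is 2.29 Å long (bond order 0.34), O8-C6 is 2.36 Å long (0.17). The profile's summit corresponds to a barrier in electronic energy above the minimum at the reactant end of the path at B3LYP-D3(BJ)/def2-SVP in the gas phase that comes to 35.8 kcal/mol. A single-point energy on the same geometry yields a barrier in electronic energy above the minimum at the reactant end of the path at ωB97M-V/def2-TZVP//B3LYP-D3(BJ)/def2-SVP in the gas phase that comes to 43.0 kcal/mol. On the height of the climb, the blind forecast of 36.0 kcal/mol for the barrier in electronic energy above the minimum at the reactant end of the path at B3LYP-D3(BJ)/def2-SVP in the gas phase lies 0.2 kcal/mol over the calculated value and counts as a hit.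

How do the two bonds stand to one another along the way? In the calculation, O8-C6 reaches half of its change at 31% of the stretch of the path in which the bonds change, whereas C4-C11 reaches half of its change at 69% of that stretch. The blind forecast that O8-C6 would change before C4-C11 along the path holds: along the path C4-C11 lags behind O8-C6. Concerning the location of the saddle point: the forecast that the transition state would be central holds: judged by how far the bond changes have come, the transition state is central.

What is left to inspect is the product end of the stretch, where the allyl carbon C11 sits against the ring carbon C4 and the oxygen has parted from C6: 99% into the stretch of the path in which the bonds change, the electronic energy at B3LYP-D3(BJ)/def2-SVP in the gas phase stands at 25.4 kcal/mol above the minimum at the reactant end of the path; C4-C11 is 1.68 Å long (bond order 0.85), O8-C6 is 2.69 Å long (0.02). As for the course of the path as a whole, the blind forecast that the path would run in one stage holds: along the path the bonds change in one stage.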